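A: Start with `[CH2:4]=[CH:1]/[CH:9]=[CH:7]\[C:6](=[O:5])c1ncco1`. A carbonyl group, C6 with O5, carries an oxazole ring on C6. On its other side C6 is bonded to C7, and C7 opens a chain of four carbons: C7, C9, C1 and the terminal methylene C4. As drawn, the double bonds of the chain are C9-C7 and C4-C1.

B: And the product?

A: `[CH:9]1=[CH:1][CH2:4][O:5][C:6](c2ncco2)=[CH:7]1`. O5 is now bonded to C4, so a six-membered ring with one oxygen has closed, and the oxazole still sits on C6.

B: Then go through the bonds with me.

A: C4-O5 forms, and it is the only new bond. C4-C1 drops to a single bond, C1-C9 rises to a double bond, C9-C7 drops to a single bond, C7-C6 rises to a double bond, and C6-O5 drops to a single bond. Nothing breaks outright.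

B: With the labels in place, that is `c1coc([C:6](/[CH:7]=[CH:9]\[CH:1]=[CH2:4])=[O:5])n1>>c1coc([C:6]2=[CH:7][CH:9]=[CH:1][CH2:4][O:5]2)n1`. The atoms are the same on both sides, one molecule in and one molecule out. Where do the geometries come from?

A: The saddle point and the minima on both sides were optimised at B3LYP-D3(BJ)/def2-SVP. Every other level is a single point on those structures.

B: Give me the convention before any energy.

A: Here it is: unless something else is named, an energy here is an electronic energy at B3LYP-D3(BJ)/def2-SVP in the gas phase, and a barrier is counted from the reactant at its lowest located minimum.

B: Then two things are open. How high is the barrier at the geometry's own level, and what does ring closure cost or return?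

A: For the climb to the saddle point the calculation gives a barrier in electronic energy above the reactant at its lowest located minimum at B3LYP-D3(BJ)/def2-SVP in the gas phase that comes to 21.8 kcal/mol. Across the step it has a reaction energy in electronic energy between the separate, relaxed molecules of the two sides at B3LYP-D3(BJ)/def2-SVP in the gas phase that comes to 0.0 kcal/mol.

B: Now the other levels, one name at a time. What comes of the same saddle point at each?

A: Next stands a barrier in electronic energy above the reactant at its lowest located minimum at M06-2X/def2-TZVP//B3LYP-D3(BJ)/def2-SVP in the gas phase that comes to 23.7 kcal/mol. As for the shift, set against B3LYP-D3(BJ)/def2-SVP, M06-2X/def2-TZVP//B3LYP-D3(BJ)/def2-SVP raises the barrier, counted from the reactant at its lowest located minimum, by 1.9 kcal/mol, both in electronic energy in the gas phase. The two sides are separated by a reaction energy in electronic energy between the separate, relaxed molecules of the two sides at M06-2X/def2-TZVP//B3LYP-D3(BJ)/def2-SVP in the gas phase that comes to -3.4 kcal/mol.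

B: Stay with that basis set and change the rest.

A: Then we have a barrier in electronic energy above the reactant at its lowest located minimum at ωB97M-V/def2-TZVP//B3LYP-D3(BJ)/def2-SVP in the gas phase that comes to 22.8 kcal/mol. Here, set against B3LYP-D3(BJ)/def2-SVP, ωB97M-V/def2-TZVP//B3LYP-D3(BJ)/def2-SVP moves the barrier, counted from the reactant at its lowest located minimum, by 1.0 kcal/mol, which counts as about the same, both in electronic energy in the gas phase. Ring closure comes with a reaction energy in electronic energy between the separate, relaxed molecules of the two sides at ωB97M-V/def2-TZVP//B3LYP-D3(BJ)/def2-SVP in the gas phase that comes to -2.2 kcal/mol.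

B: And the remaining one?

A: It yields a barrier in electronic energy above the reactant at its lowest located minimum at ωB97X-D/6-311+G(d,p)//B3LYP-D3(BJ)/def2-SVP in the gas phase that comes to 23.7 kcal/mol. Between reactant and product it has a reaction energy in electronic energy between the separate, relaxed molecules of the two sides at ωB97X-D/6-311+G(d,p)//B3LYP-D3(BJ)/def2-SVP in the gas phase that comes to -0.4 kcal/mol.

B: And its shift against the geometry's own level?

A: Set against B3LYP-D3(BJ)/def2-SVP, ωB97X-D/6-311+G(d,p)//B3LYP-D3(BJ)/def2-SVP raises the barrier, counted from the reactant at its lowest located minimum, by 1.9 kcal/mol, both in electronic energy in the gas phase.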